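In `COC(=O)[C:6]#[N+:7][N-:1]C.CS[C:2]#[C:4]C>>COC(=O)[c:6]1[n:7][n:1](C)[c:2](SC)[c:4]1C`, the chain C6, N7, N1 carries an ester group on C6 and a methyl group on N1. The alkyne carbons are C2, with a methylthio group, and C4, with a methyl group.

Which bonds must be made? C6-C4 and N1-C2 are the two new bonds. The product is a ring of five atoms that carries all four groups.

As drawn, from left to right, this step is a 1,3-dipolar cycloaddition of a nitrile imine to an alkyne.

What barrier should the structures lead to? The forecaster reasoned that the ester made C6 the electrophilic end of the dipole. It reasoned that the methylthio group left C4 as the nucleophilic alkyne carbon. The forecaster concluded that pairing C4 with C6 would be the electronically matched combination. In the forecaster's view nitrile imines were high-energy dipoles with a small frontier-orbital gap toward electron-rich alkynes. The forecaster judged that the barrier should be low.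

And the reaction energy? The forecaster expected a strongly negative value. It reasoned that two pi bonds would be traded for two new sigma bonds. It reasoned that the charge separation of the dipole would be relieved and that the new ring would bring stabilization of its own. It thought that the ester and methylthio groups would add further stabilization by conjugation with the ring.

How high does the climb come out? What follows is electronic energy at ωB97M-V/def2-TZVP on geometries from B3LYP-D3(BJ)/def2-SVP in the gas phase, with each barrier counted from the separated molecules, wherever nothing else is named. The saddle point stands at a barrier of 8.2 kcal/mol above the separated molecules, in electronic energy at ωB97M-V/def2-TZVP//B3LYP-D3(BJ)/def2-SVP in the gas phase. The blind forecast of 10.0 kcal/mol for the barrier in electronic energy above the separated molecules at ωB97M-V/def2-TZVP//B3LYP-D3(BJ)/def2-SVP in the gas phase came out 1.8 kcal/mol too high, which counts as a hit.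

What does the number do when the geometries stay and only the method for the energy changes? With the saddle point and the minima on both sides kept as optimised at B3LYP-D3(BJ)/def2-SVP, the barrier in electronic energy above the separated molecules in the gas phase comes to 4.0 kcal/mol at B3LYP-D3(BJ)/def2-SVP, 6.5 kcal/mol at M06-2X/6-31G(d), 10.4 kcal/mol at M06-2X/def2-TZVP and 8.2 kcal/mol at ωB97M-V/def2-TZVP. Two of these values can be read as shifts. In electronic energy in the gas phase, the change from B3LYP-D3(BJ)/def2-SVP to M06-2X/6-31G(d)//B3LYP-D3(BJ)/def2-SVP raises the barrier, counted from the separated molecules, by 2.5 kcal/mol. Next, in electronic energy in the gas phase, the change from B3LYP-D3(BJ)/def2-SVP to M06-2X/def2-TZVP//B3LYP-D3(BJ)/def2-SVP raises the barrier, counted from the separated molecules, by 6.4 kcal/mol.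

Where does the step lead? The step has a -111.0 kcal/mol reaction energy between the minima at the two ends of the path, in electronic energy at ωB97M-V/def2-TZVP//B3LYP-D3(BJ)/def2-SVP in the gas phase. The calculation also gives a -106.5 kcal/mol reaction energy between the minima at the two ends of the path, in electronic energy at B3LYP-D3(BJ)/def2-SVP in the gas phase. The two sides show a -114.9 kcal/mol reaction energy between the separate, relaxed molecules of the two sides, in electronic energy at ωB97M-V/def2-TZVP//B3LYP-D3(BJ)/def2-SVP in the gas phase. The blind forecast of -70.0 kcal/mol for the reaction energy in electronic energy between the separate, relaxed molecules of the two sides at ωB97M-V/def2-TZVP//B3LYP-D3(BJ)/def2-SVP in the gas phase came out 44.9 kcal/mol too high.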